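`C[S:5]Cc1ccco1.C=C[CH2:9][Cl:2]`

Notes for later. S5 carries a methyl group and a methylene that links it to a furan ring. C9 is a methylene carbon with a vinyl group on one side and Cl2 on the other. Drawn out: `C[S:5]Cc1ccco1.C=C[CH2:9][Cl:2]>>C=C[CH2:9][S@@+:5](C)Cc1ccco1.[Cl-:2]`. S5-C9 forms and C9-Cl2 breaks, and the two neutral molecules on the left become a sulfonium cation and a chloride anion on the right. The step drawn here, read from left to right, is a bimolecular alkylation of a sulfide by an alkyl halide to a sulfonium salt.

From the structures alone, the forecaster reasoned that sulfur would attack C9 from the side opposite Cl2. The forecaster judged sulfur to be a soft, polarizable nucleophile that should pair well with a soft allylic carbon. The forecaster thought the furan-bearing group would damp that nucleophilicity slightly. The vinyl group should conjugate with the developing p orbital at C9, which should ease the climb compared with a saturated alkyl chloride. Chloride was expected to be a competent leaving group. The forecaster concluded that the barrier would sit below that of a plain primary alkyl chloride. The forecaster expected charge separation from neutral precursors to cost energy even with the continuum. It reasoned that the new carbon-sulfur bond would be weaker than the carbon-chlorine bond lost. The step should therefore end uphill in electronic energy.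

Now the climb itself, in the convention of these notes: unless something else is named, an energy here is an electronic energy at ωB97M-V/def2-TZVP on geometries from B3LYP-D3(BJ)/ma-def2-SVP (with p functions on hydrogen) in a conductor-like polarizable continuum model of acetonitrile, and a barrier is counted from the separated molecules; the geometries were optimised in that medium too. The calculation has a barrier of 19.5 kcal/mol in electronic energy above the separated molecules at ωB97M-V/def2-TZVP//B3LYP-D3(BJ)/ma-def2-SVP (with p functions on hydrogen) in a conductor-like polarizable continuum model of acetonitrile. The blind forecast of 22.0 kcal/mol for the barrier in electronic energy above the separated molecules at ωB97M-V/def2-TZVP//B3LYP-D3(BJ)/ma-def2-SVP (with p functions on hydrogen) in a conductor-like polarizable continuum model of acetonitrile came out 2.5 kcal/mol too high.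

The same saddle point carries other numbers, one for each kind of energy, so I go through them from the bare electronic energy upward. Zero-point energy is the vibrational energy that every molecule retains in its lowest vibrational state. With that term included, the saddle point has a barrier of 19.6 kcal/mol in electronic energy with zero-point energy above the separated molecules at ωB97M-V/def2-TZVP//B3LYP-D3(BJ)/ma-def2-SVP (with p functions on hydrogen) in a conductor-like polarizable continuum model of acetonitrile. Going from electronic energy to electronic energy with zero-point energy at B3LYP-D3(BJ)/ma-def2-SVP (with p functions on hydrogen) in a conductor-like polarizable continuum model of acetonitrile moves the barrier, counted from the separated molecules, by 0.1 kcal/mol, which counts as about the same.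

Enthalpy comes next, with a barrier of 19.9 kcal/mol in enthalpy above the separated molecules at ωB97M-V/def2-TZVP//B3LYP-D3(BJ)/ma-def2-SVP (with p functions on hydrogen) in a conductor-like polarizable continuum model of acetonitrile. Going from electronic energy to enthalpy at B3LYP-D3(BJ)/ma-def2-SVP (with p functions on hydrogen) in a conductor-like polarizable continuum model of acetonitrile moves the barrier, counted from the separated molecules, by 0.4 kcal/mol, which counts as about the same.

Free energy is the next rung, where the calculation arrives at a barrier of 30.9 kcal/mol in free energy (harmonic, 1 atm) above the separated molecules at ωB97M-V/def2-TZVP//B3LYP-D3(BJ)/ma-def2-SVP (with p functions on hydrogen) in a conductor-like polarizable continuum model of acetonitrile. Going from electronic energy to free energy (harmonic, 1 atm) at B3LYP-D3(BJ)/ma-def2-SVP (with p functions on hydrogen) in a conductor-like polarizable continuum model of acetonitrile raises the barrier, counted from the separated molecules, by 11.4 kcal/mol. Changing the treatment of the low modes brings a barrier of 32.0 kcal/mol in free energy (low modes after Grimme, 1 atm) above the separated molecules at ωB97M-V/def2-TZVP//B3LYP-D3(BJ)/ma-def2-SVP (with p functions on hydrogen) in a conductor-like polarizable continuum model of acetonitrile. Going from electronic energy to free energy (low modes after Grimme, 1 atm) at B3LYP-D3(BJ)/ma-def2-SVP (with p functions on hydrogen) in a conductor-like polarizable continuum model of acetonitrile raises the barrier, counted from the separated molecules, by 12.5 kcal/mol.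

Last comes the standard state, where the harmonic route ends on a barrier of 29.0 kcal/mol in free energy (harmonic, 1 M) above the separated molecules at ωB97M-V/def2-TZVP//B3LYP-D3(BJ)/ma-def2-SVP (with p functions on hydrogen) in a conductor-like polarizable continuum model of acetonitrile. The Grimme route ends on a barrier of 30.1 kcal/mol in free energy (low modes after Grimme, 1 M) above the separated molecules at ωB97M-V/def2-TZVP//B3LYP-D3(BJ)/ma-def2-SVP (with p functions on hydrogen) in a conductor-like polarizable continuum model of acetonitrile.

Now where the step leads. The step has a reaction energy in electronic energy between the separate, relaxed molecules of the two sides at ωB97M-V/def2-TZVP//B3LYP-D3(BJ)/ma-def2-SVP (with p functions on hydrogen) in a conductor-like polarizable continuum model of acetonitrile that comes to 0.1 kcal/mol. The blind forecast of 5.0 kcal/mol for the reaction energy in electronic energy between the separate, relaxed molecules of the two sides at ωB97M-V/def2-TZVP//B3LYP-D3(BJ)/ma-def2-SVP (with p functions on hydrogen) in a conductor-like polarizable continuum model of acetonitrile came out 4.9 kcal/mol too high. The path shows a reaction energy in electronic energy between the minima at the two ends of the path at ωB97M-V/def2-TZVP//B3LYP-D3(BJ)/ma-def2-SVP (with p functions on hydrogen) in a conductor-like polarizable continuum model of acetonitrile that comes to -3.6 kcal/mol. It also shows a reaction energy in electronic energy between the minima at the two ends of the path at B3LYP-D3(BJ)/ma-def2-SVP (with p functions on hydrogen) in a conductor-like polarizable continuum model of acetonitrile that comes to -7.4 kcal/mol.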